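`C1C[C:4](=[CH2:6])[C:1]1=[CH2:8].CC(=O)OC[CH:3]=[O:9]`

Start with the diene, `[CH2:8]=[C:1]1CC[C:4]1=[CH2:6]`: a four-membered ring with a methylene group on each of two neighbouring ring carbons. C8 hangs on C1 and C6 hangs on C4. The partner is an aldehyde, and its carbonyl carbon C3 carries the one group that changes from member to member, with O9 as the carbonyl oxygen.

In the acetoxymethyl member the aldehyde is `CC(=O)OC[CH:3]=[O:9]`, and the carbon next to C3 bears the ester oxygen. In the difluoromethyl member, `[O:9]=[CH:3]C(F)F`, that carbon bears two fluorines. In the 1,3-dioxolan-2-yl member, `[O:9]=[CH:3]C1OCCO1`, it bears the two oxygens of a five-membered ring. The cyclobutyl member, `[O:9]=[CH:3]C1CCC1`, and the propyl member, `CCC[CH:3]=[O:9]`, have just carbon and hydrogen in the group: a four-membered ring joined through one of its carbons in the one, an open chain of three carbons in the other. Three members carry oxygen or fluorine on the carbon next to C3, and two carry neither.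

The drawn change is the same throughout; for the acetoxymethyl member it is `C1C[C:4](=[CH2:6])[C:1]1=[CH2:8].CC(=O)OC[CH:3]=[O:9]>>CC(=O)OC[C@@H:3]1[CH2:8][C:1]2=[C:4](CC2)[CH2:6][O:9]1`. Two bonds form, C8-C3 and C6-O9, and a six-membered ring closes through C3, C8, C1, C4, C6 and O9. In the product C1-C4 rises to a double bond, while C3-O9, C8-C1 and C4-C6 each drop to a single bond. The varied group sits directly on C3, one of the two atoms that take up a new bond to the diene.

What can a chemist say from the drawings alone? The forecaster reasoned that the aldehyde would act as the electron-poor partner. Any group pulling electron density away from C3 and O9 should then lower the barrier. An alkyl group pushing density in should raise it. The two fluorines of the difluoromethyl group should pull hardest and give the lowest barrier. The two oxygens of the 1,3-dioxolan-2-yl group should pull less strongly and put that member second. The acetoxymethyl group should pull less again and come third. The two hydrocarbon groups should sit highest. An unbranched, flexible propyl chain should stay out of the way of the diene. A branched cyclobutyl ring should get in the way of the forming bonds and give the highest barrier of all five.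

Now the calculation. Unless something else is named, an energy here is an electronic energy at ωB97M-V/def2-TZVP on geometries from B3LYP-D3(BJ)/def2-SVP in the gas phase and a barrier is counted from the separated molecules. The blind forecast that the barriers would rise in the order the difluoromethyl member, the 1,3-dioxolan-2-yl member, the acetoxymethyl member, the propyl member and the cyclobutyl member does not hold: in rising order of the barrier in electronic energy above the separated molecules at ωB97M-V/def2-TZVP//B3LYP-D3(BJ)/def2-SVP in the gas phase: the 1,3-dioxolan-2-yl member, 18.3 kcal/mol, and the difluoromethyl member, 18.6 kcal/mol, about the same; the acetoxymethyl member, 23.5 kcal/mol; the cyclobutyl member, 24.9 kcal/mol; the propyl member, 26.7 kcal/mol. Across the five members that comes to a range of 8.4 kcal/mol between the lowest and the highest value of the barrier in electronic energy above the separated molecules at ωB97M-V/def2-TZVP//B3LYP-D3(BJ)/def2-SVP in the gas phase in the series. A second set of barriers gives a range of 10.2 kcal/mol between the lowest and the highest value of the barrier in electronic energy above the separated molecules at B3LYP-D3(BJ)/def2-SVP in the gas phase in the series.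

What does each reaction come to from start to finish? In rising order of the reaction energy in electronic energy between the separate, relaxed molecules of the two sides at ωB97M-V/def2-TZVP//B3LYP-D3(BJ)/def2-SVP in the gas phase: the difluoromethyl member, -30.3 kcal/mol; the 1,3-dioxolan-2-yl member, -28.6 kcal/mol; the acetoxymethyl member, -24.2 kcal/mol, and the cyclobutyl member, -24.1 kcal/mol, about the same; the propyl member, -23.0 kcal/mol. Does the reaction energy go along with the barrier here?

Among the five members, in every pair that differs in both, the lower barrier in electronic energy above the separated molecules at ωB97M-V/def2-TZVP//B3LYP-D3(BJ)/def2-SVP in the gas phase goes with the lower reaction energy between the separate, relaxed molecules of the two sides; in one further pair the barrier differs though the reaction energy does not.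

Now the distance between C8 and C3 at the transition state. The optimised structures have C8-C3 at 1.94 Å at the transition state of the 1,3-dioxolan-2-yl member and C8-C3 at 1.95 Å at the transition state of the difluoromethyl member. Then come C8-C3 at 1.98 Å at the transition state of the acetoxymethyl member, C8-C3 at 1.99 Å at the transition state of the propyl member and C8-C3 at 2.00 Å at the transition state of the cyclobutyl member. Does this distance go along with the barrier?

Among the five members, in every pair that differs in both, the lower barrier in electronic energy above the separated molecules at ωB97M-V/def2-TZVP//B3LYP-D3(BJ)/def2-SVP in the gas phase goes with the shorter C8-C3 distance at the transition state; in four further pairs the barrier differs though that distance does not.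

Now the two new bonds themselves, member by member. By bond order is meant the Wiberg bond order in the IAO basis, at B3LYP-D3(BJ)/def2-SVP. The transition state is central in all five members. C8-C3 has covered 53% of the way to its product bond order at the transition state of the 1,3-dioxolan-2-yl member, and C6-O9 has covered 31% of the way to its product bond order. C8-C3 has covered 53% of the way to its product bond order at the transition state of the difluoromethyl member, and C6-O9 has covered 31% of the way to its product bond order. C8-C3 has covered 52% of the way to its product bond order at the transition state of the acetoxymethyl member, and C6-O9 has covered 35% of the way to its product bond order. C8-C3 has covered 52% of the way to its product bond order at the transition state of the propyl member, and C6-O9 has covered 37% of the way to its product bond order. C8-C3 has covered 52% of the way to its product bond order at the transition state of the cyclobutyl member, and C6-O9 has covered 39% of the way to its product bond order.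

One figure covers how evenly the two bonds change. The calculation has a synchronicity of 0.73 at the transition state of the 1,3-dioxolan-2-yl member and a synchronicity of 0.75 at the transition state of the difluoromethyl member, then a synchronicity of 0.80 at the transition state of the acetoxymethyl member. For the two hydrocarbon groups it comes to a synchronicity of 0.83 at the transition state of the propyl member and a synchronicity of 0.86 at the transition state of the cyclobutyl member.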